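`C/[CH:4]=[CH:6]/[CH:1]=[CH2:2].Fc1cc(F)cc([CH:7]=[O:3])c1`

The question: what happens to the barrier of this addition when the group on C4 of the diene is changed, and which other quantity changes along with it?

Start with the reacting atoms. The diene has two termini: C4 carries the group that varies and one hydrogen, and C2 is a bare methylene end. Between them stand C6 and C1, each with one hydrogen. The aldehyde offers C7, which carries one hydrogen and a phenyl ring with two fluorines, and O3, the carbonyl oxygen. In the methyl member the two molecules are `C/[CH:4]=[CH:6]/[CH:1]=[CH2:2]` and `Fc1cc(F)cc([CH:7]=[O:3])c1`. The same aldehyde meets `C=C/C=C/SC` in the methylthio member, `C=C/C=C/C(C)=O` in the acetyl member and `C=C/C=C/F` in the fluoro member.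

The reaction as drawn for the methyl member is `C/[CH:4]=[CH:6]/[CH:1]=[CH2:2].Fc1cc(F)cc([CH:7]=[O:3])c1>>C[C@H:4]1[CH:6]=[CH:1][CH2:2][C@@H:7](c2cc(F)cc(F)c2)[O:3]1`. C2-C7 and C4-O3 are the two bonds that form, and they close a ring of C4, C6, C1, C2, C7 and O3, here the product `C[C@H:4]1[CH:6]=[CH:1][CH2:2][C@@H:7](c2cc(F)cc(F)c2)[O:3]1`. In the drawn product, C1-C6 rises to a double bond, C2-C1 and C6-C4 drop to single bonds, and C7-O3 drops to a single bond. The reacting atoms form a ring of six atoms at the transition state in all four members.

What differs sits directly on C4, an atom of the new C4-O3 bond, at the opposite terminus from C2. By the atom bonded to C4, the members fall into three groups: carbon in the methyl and acetyl members, sulfur in the methylthio member, fluorine in the fluoro member. The acetyl group has a carbonyl carbon on C4, the methyl group a saturated carbon, and the sulfur of the methylthio group bears a methyl group of its own.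

The forecaster reasoned that the fluorines on its ring would make the aldehyde the electron-poor partner. In the forecaster's view the barrier would depend on how well the group on C4 lifts the occupied pi system of the diene. Donors on C4 should then lower the barrier, and withdrawers should raise it. The forecaster expected that the lone pair on sulfur would give the methylthio member the lowest barrier. The methyl group should be a weaker donor, and that member should come second. The forecaster judged that the inductive pull of fluorine would outweigh the donation from its lone pairs, and that the fluoro member would come third. The forecaster expected that the acetyl group would act as a pi acceptor and that losing its conjugation with the diene in the product would give that member the highest barrier.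

To turn to numbers, the level is ωB97M-V/def2-TZVP//B3LYP-D3(BJ)/def2-SVP in the gas phase, the energies are given in electronic energy and a barrier is counted from the separated molecules, unless something else is named.

Now the barriers. The blind forecast that the barriers would rise in the order the methylthio member, the methyl member, the fluoro member and the acetyl member holds as far as the calculation tells them apart: in rising order of the barrier in electronic energy above the separated molecules at ωB97M-V/def2-TZVP//B3LYP-D3(BJ)/def2-SVP in the gas phase: the methylthio member, 18.2 kcal/mol; the fluoro member, 20.5 kcal/mol, and the methyl member, 20.6 kcal/mol, about the same; the acetyl member, 24.0 kcal/mol. The series spans a range of 5.8 kcal/mol between the lowest and the highest value of the barrier in electronic energy above the separated molecules at ωB97M-V/def2-TZVP//B3LYP-D3(BJ)/def2-SVP in the gas phase in the series.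

Now the reaction energies of the four members. In rising order of the reaction energy in electronic energy between the separate, relaxed molecules of the two sides at ωB97M-V/def2-TZVP//B3LYP-D3(BJ)/def2-SVP in the gas phase: the fluoro member, -30.1 kcal/mol; the methyl member, -27.0 kcal/mol; the methylthio member, -24.7 kcal/mol, and the acetyl member, -24.1 kcal/mol, about the same. Does the reaction energy go along with the barrier here? Among the four members, in two of the four pairs that differ in both, the lower barrier in electronic energy above the separated molecules at ωB97M-V/def2-TZVP//B3LYP-D3(BJ)/def2-SVP in the gas phase goes with the lower reaction energy between the separate, relaxed molecules of the two sides, in the other two with the higher: the two do not go one way together; in one further pair the barrier differs though the reaction energy does not.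

Next, the forming bonds at the transition state, taken one at a time. In rising order of the length of C2-C7 at the transition state: the methylthio member, 1.93 Å; the acetyl member, 2.00 Å; the methyl member, 2.05 Å; the fluoro member, 2.09 Å. Does the C2-C7 distance at the transition state go along with the barrier here? Among the four members, in three of the five pairs that differ in both, the lower barrier in electronic energy above the separated molecules at ωB97M-V/def2-TZVP//B3LYP-D3(BJ)/def2-SVP in the gas phase goes with the shorter C2-C7 distance at the transition state, in the other two with the longer: the two do not go one way together.

The other bond to form is C4-O3. In rising order of the length of C4-O3 at the transition state: the fluoro member, 1.97 Å; the methyl member, 2.01 Å, and the acetyl member, 2.02 Å, about the same; the methylthio member, 2.17 Å.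

By bond order is meant the Wiberg bond order in the IAO basis, at B3LYP-D3(BJ)/def2-SVP. How evenly do the two bonds change, and how far have they come at the transition state? In rising order of the synchronicity at the transition state: the methylthio member, 0.67; the acetyl member, 0.86, and the fluoro member, 0.88, and the methyl member, 0.90, about the same. C2-C7 is further along than C4-O3 at the transition state of the methylthio member. The two forming bonds have made 44% of their change in bond order on average at the transition state of the methyl member, and the two forming bonds have made 41% of their change in bond order on average at the transition state of the methylthio member. The two forming bonds have made 45% of their change in bond order on average at the transition state of the acetyl member, and the two forming bonds have made 40% of their change in bond order on average at the transition state of the fluoro member. The transition state is central in all four members.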